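Start with what sits at the reacting atoms in this reaction: `C[C:8](=[O:4])[O:6][CH2:9][CH:7]1CCCC1>>C[C:8]([OH:4])=[O:6].C1CC[C:7](=[CH2:9])C1`. As drawn, from left to right, this step is an ester pyrolysis (syn elimination of an acid from a carboxylic or carbonic ester).

On the left you have a single molecule, `C[C:8](=[O:4])[O:6][CH2:9][CH:7]1CCCC1`, cyclopentylmethyl acetate. What does its acetate end carry? C8 is the carbonyl carbon: it bears a methyl group, a double bond to O4 and a single bond to O6. O6 is the ester oxygen, and it links C8 to C9. And on the other side of that oxygen? C9 is a methylene carbon with two hydrogens, and its remaining bond goes to C7. C7 belongs to a saturated ring of five carbons. It bears H7, C9 and two ring methylene carbons. The ring carries no other substituent.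

Which atoms take part? There are six of them: O4, C8, O6, C9, C7 and H7. At the saddle point these reacting atoms form a ring of six atoms.

What becomes of the acetate end? H7-O4 forms, O6-C8 rises to a double bond and C8-O4 drops to a single bond. That gives you acetic acid, `C[C:8](=[O:6])[OH:4]`, with the former H7 on O4 and O6 as the new carbonyl oxygen. And the ring side? H7-C7 breaks, C9-O6 breaks and C7-C9 rises to a double bond. That gives you methylenecyclopentane, `[CH2:9]=[C:7]1CCCC1`. Its ring still has five carbons, C7 now bears the new double bond in place of H7, and C9 is the methylene end of that double bond.

Both barriers count from the reactant at its lowest located minimum, at B3LYP-D3(BJ)/def2-SVP in the gas phase, with geometries and harmonic frequencies of that level; in this class one molecule passes through the saddle point. Zero-point energy is what a molecule's vibrations keep at absolute zero; a barrier takes in its change from starting point to saddle point. 48.2 kcal/mol in electronic energy, 43.5 kcal/mol with zero-point energy: a correction of -4.7 kcal/mol. In the 208 reactions counted for this class the median correction is -4.7 kcal/mol, four in five from -5.1 kcal/mol to -4.2 kcal/mol. Taking 4.7 kcal/mol off the electronic barrier of each of these reactions gave the one with zero-point energy to within 0.5 kcal/mol in at least four cases in five: the margin to keep. Here: 43.5 kcal/mol with the median correction, 43.5 kcal/mol by the calculation: 0.0 kcal/mol apart, inside the margin.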